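In `C[C:7](N)=[O:4].O=[CH:5][NH2:1]>>C[CH:7](N)[OH:4].O=[C:5]=[NH:1]`, C7 of acetamide carries a methyl group and an amino group beside its double bond to O4, and C5 of formamide carries H5 and a doubly bonded oxygen beside its single bond to N1, which bears H1 and one further hydrogen. What changes in this step is this: a carbon-hydrogen bond forms, a hydrogen-oxygen bond forms, a carbon-hydrogen bond breaks, a hydrogen-nitrogen bond breaks, a carbon-nitrogen single bond becomes a double bond and a carbon-oxygen double bond becomes a single bond; the class of this step holds steps that start from two molecules, taken from a public data set and computed anew, that share one pattern of such changes with it. For the class it counts which bonds change and which of them share an atom, nothing else in the molecules; no member has more than 9 non-hydrogen atoms. Two hydrogens pass from formamide, `[NH2:1][CH:5]=O`, to acetamide, `C[C:7](N)=[O:4]`. H5 travels from carbon to carbon: C5-H5 breaks and C7-H5 forms. H1 travels from nitrogen to oxygen: N1-H1 breaks and O4-H1 forms. In the same step C7-O4 drops to a single bond and N1-C5 rises to a double bond. At the saddle point the reacting atoms C7, O4, H1, N1, C5 and H5 form a ring of six atoms. One product is the amino alcohol `C[CH:7](N)[OH:4]`, in which C7 now bears four single bonds, the new one to the former H5 among them, and O4 is a hydroxyl oxygen. The other is isocyanic acid, `[NH:1]=[C:5]=O`, in which C5 now bears two double bonds, one to its oxygen and one to N1. Barriers from the separated molecules, in electronic energy, in the gas phase, on geometries optimised at B3LYP-D3(BJ)/def2-SVP. From B3LYP/def2-SVP to B3LYP-D3(BJ)/def2-SVP this step's barrier goes from 44.3 kcal/mol to 40.0 kcal/mol: by -4.3 kcal/mol. Its class, 47 steps computed alike, has a median of -4.5 kcal/mol for that change, with eight of ten from -6.1 kcal/mol to -3.6 kcal/mol: this step lies inside that span. A next step of this class computed alike: its barrier at B3LYP/def2-SVP plus the class's median, give or take 1.6 kcal/mol, is what to expect at B3LYP-D3(BJ)/def2-SVP: it held in eight of ten or more of these steps. With nothing added this step's barriers at B3LYP/def2-SVP and at B3LYP-D3(BJ)/def2-SVP lie 4.3 kcal/mol apart; once the median is added the distance is 0.2 kcal/mol (the sum: 39.8 kcal/mol): within the allowance. This step is one of the 47 steps counted.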